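In the reaction `N[C:1](C/[N:9]=[CH:7]\O)=[O:3]>>N[C:1]12C[N:9]1[CH:7](O)[O:3]2`, the new bonds C1-N9 and C7-O3 have to be made, and C1-O3 and C7-N9 each drops to a single bond. The bonds that change in this step: a carbon-nitrogen bond forms, a carbon-oxygen bond forms, a carbon-nitrogen double bond becomes a single bond and a carbon-oxygen double bond becomes a single bond; the members of its class, steps that start from one molecule, drawn from two public data sets and recomputed here, share this pattern. In the steps of one class the same bonds change and the same ones share an atom; the members have at most 8 non-hydrogen atoms. The reactant is an open-chain primary amide. Its carbonyl carbon C1 bears an amino group, the doubly bonded oxygen O3 and a methylene group. The methylene carbon links C1 to the imine nitrogen N9, which is doubly bonded to C7, and C7 bears a hydroxyl group and one hydrogen. O3, C1, the methylene carbon, N9 and C7 make a chain of five atoms, with O3 and C7 at its ends and the methylene carbon alone between C1 and N9. The product is bicyclic. C1-N9 closes a three-membered ring with the methylene carbon, and C7-O3 closes a four-membered ring of C1, N9, C7 and O3; the two rings share C1-N9. C1 now bears the amino group, the methylene carbon, N9 and O3, while C7 bears the hydroxyl group, one hydrogen, N9 and O3. Both barriers are electronic energies in the gas phase, counted from the minimum at the reactant end of the path, on geometries from B3LYP-D3(BJ)/def2-SVP. Between M06-2X/def2-TZVP and ωB97M-V/def2-TZVP this step's barrier moves by -0.1 kcal/mol: from 62.0 kcal/mol to 61.9 kcal/mol. Its class, 36 steps computed alike, has a median of -1.5 kcal/mol for that change, with eight of ten from -2.5 kcal/mol to -0.4 kcal/mol: this step lies over the upper end of that span. The barrier at ωB97M-V/def2-TZVP of a next step computed alike is estimated by its barrier at M06-2X/def2-TZVP with the class's median added, give or take 1.1 kcal/mol: in the class itself that held for eight of ten or more of the steps. This step's own barriers, 62.0 kcal/mol at M06-2X/def2-TZVP and 61.9 kcal/mol at ωB97M-V/def2-TZVP, differ by 0.1 kcal/mol; once the median is added the distance is 1.4 kcal/mol (the sum: 60.5 kcal/mol): outside the allowance; on this step the median added makes the miss larger, not smaller. This step is itself among the 36 steps counted.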